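Let us put the step on the board and read it from left to right: `n1n(c(c(/C=N/OCc2snnc2C)c1C)O[c:9]1c(c(c[cH:3][cH:4]1)F)F)C.F[C:2](F)F>>F[C:2]([C@@H:4]1[C:9](=C(C(F)=C[CH:3]1)F)Oc1n(C)nc(C)c1/C=N/OCc1c(nns1)C)(F)F`. In kind, the step is an addition of a small carbon radical to a ring carbon of a six-membered aromatic ring.

The forecaster thought of the trifluoromethyl radical as strongly electrophilic, and it pictured the attack at C4 giving a cyclohexadienyl radical. The forecaster judged the position ortho to the oxygen a favourable one for such a radical, and it reasoned that the oxygen donates electron density to this carbon. The forecaster expected the spin in the adduct to reach C9, where an oxygen lone pair should help to stabilize it. The forecaster assumed that the two ring fluorines would make the ring a poorer partner, and it expected them to offset part of the oxygen's benefit. A strong new carbon-carbon bond and an unpaired electron spread over the remaining ring carbons should place the transition state early, with C2 still distant from C4. The forecaster reasoned from additions of this radical to simple arenes that the barrier here should be positive. It reasoned too that the large, polarizable substrate should offer dispersion contacts to the incoming radical, which should bring the transition state down relative to the separated molecules.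

We turn now to the calculation. Barriers start from the separate molecules, in gas-phase electronic energy. OrbMol v2 (a neural network potential) gave both energies and geometries.

How high is the step? The climb to the transition state comes out as a barrier of 2.6 kcal/mol. The blind forecast of 3.0 kcal/mol for the barrier ended up 0.4 kcal/mol too high. For the step as a whole we have a reaction energy of -24.2 kcal/mol, between the separate, relaxed molecules of the two sides. The barrier is that of a single starting conformer.

Now back to the drawn structures and the ring. In the product C4 carries the trifluoromethyl group beside its hydrogen. C4-C2 is the one new bond, nothing is drawn as breaking, and C4-C3 and C9-C4 each drop to a single bond. What do these two ring bonds look like in each picture? The reactant has a C4-C3 separation of 1.38 Å at the start of the path and a C9-C4 distance of 1.38 Å in the path's first minimum. The transition state shows a C4-C3 length of 1.41 Å in the transition state and a C9-C4 distance of 1.41 Å at the transition state. On the product side we find C4-C3 measuring 1.50 Å at the path's product end and a C9-C4 distance of 1.49 Å at the end of the path.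

Then C4-C2 itself. The product has C4-C2 of length 1.54 Å at the product end of the path. The saddle point shows a C4-C2 length of 2.20 Å at the saddle point. The guess of 2.30 Å for C4-C2 lay 0.10 Å too long. The potential approximates ωB97M-V/def2-TZVPD. To match DFT on similar steps, the energy of the separated reactants was raised by four tenths of a kcal/mol.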